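`Cc1ccc(S(=O)(=O)O[C@@H](Cc2ccccc2)[C:5](C)=[O:1])cc1.[IrH+:4]<-1<-2<-3<-45(<-[NH:3](C)CC[O:6]5)<-[c-]5(C)[c]1(C)[c]4(C)[c]2(C)[c]35C`

We begin with what stays put across this step: the toluenesulfonate ester, the benzyl group, the carbon that holds both of them, the methyl on C5, and, on the metal side, the methyl on N3 and the ethylene link that runs from N3 to O6. None of these groups gains or loses an atom. Here is the whole step on the board: `Cc1ccc(S(=O)(=O)O[C@@H](Cc2ccccc2)[C:5](C)=[O:1])cc1.[IrH+:4]<-1<-2<-3<-45(<-[NH:3](C)CC[O:6]5)<-[c-]5(C)[c]1(C)[c]4(C)[c]2(C)[c]35C>>Cc1ccc(S(=O)(=O)O[C@@H](Cc2ccccc2)[C@@H:5](C)[OH:1])cc1.[Ir+:4]<-1<-2<-3<-45([N:3](C)CC[O:6]5)<-[c]5(C)[c]1(C)[c]2([c]3([c-]45C)C)C`. The step is the reduction of a carbonyl group by an iridium hydride and the amine bound beside it. Let us read the left side first. At the start Ir4 carries pentamethylcyclopentadienyl and an amino alkoxide, and the charges drawn on the metal and on its ring cancel, and the complex is neutral. A neural network potential named OrbMol v2 gave energies and structures. Now we follow the labels. In the drawing C5-H4 and O1-H3 form, and Ir4-H4 and N3-H3 break. On the right, C5 holds the former H4, O1, its methyl and the carbon bearing the ester, which makes C5 a new stereocentre, and O1 is the oxygen of a secondary alcohol. N3 on the right holds only its methyl, the ethylene link and Ir4. At the start and at the end the two molecules form a single complex.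

The drawing leaves several things open, and we put them up as questions. Does H4 land on C5 before H3 lands on O1, or do the two travel as a pair? Does H3 travel in line between N3 and O1? How far has the carbonyl of C5 and O1 opened by the top of the climb? Does the chelate on Ir4 tighten as the metal gives up its hydride? What does the whole step cost, and on which side does it end?

We take the hydrogens first. In the first minimum Ir4-H4 is 1.60 Å, at the transition state 1.95 Å, and at the saddle point C5-H4 is 1.20 Å, in the second minimum 1.10 Å. In the first minimum N3-H3 is 1.02 Å, at the transition state 1.16 Å, and O1-H3 is 0.98 Å in the second minimum. The hydride still bridges metal and carbon at the transition state, nearer to carbon, while the proton is on the move. At the saddle point the angle N3-H3-O1 comes to 169°. The saddle-point length of O1-H3 is left out, as the method fixes it less well. Now the heavy atoms. O1-C5 moves from 1.21 Å in the first minimum to 1.34 Å at the transition state and to 1.42 Å in the second minimum. Ir4-N3 moves from 2.17 Å through 2.10 Å in the transition state to 1.97 Å, and Ir4-O6 is 2.06 Å in the first minimum, 2.01 Å in the transition structure and 1.96 Å in the second minimum.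

Now the energies. OrbMol v2 approximates ωB97M-V/def2-TZVPD; a small network taught at that level on similar steps corrected its electronic energies. Zero-point energy is left out of the electronic energies, while a hydrogen moves in this step. Values are gas-phase electronic energy, counted from the first minimum. On this scale we read a climb of 13.0 kcal/mol to the saddle point. The start is one located arrangement of the partners, in one conformer, which need not be the lowest. The end lies 1.4 kcal/mol below the start, and the same scale gives 14.4 kcal/mol for the reverse step. Only this one step of the cycle was calculated.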